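Let us start with what is drawn. The reactant `OC1[CH:8]([CH:3]=[CH2:5])[CH:6]1[NH2:2]` is a three-membered carbon ring. One ring carbon, C6, carries the amino group with N2 and its hydrogen H2. The neighbouring ring carbon, C8, carries a vinyl group, C3 and then the terminal C5. The remaining ring carbon carries a hydroxyl group and takes no part in the list of changes. The product is `[H]/[N:2]=[CH:6]/C(O)/[CH:8]=[CH:3]\[CH3:5]`.

What has to happen? We read it off both drawings. C5-H2 forms. N2-H2 breaks. The ring bond C6-C8 breaks, and the ring is gone. C6-N2 rises to a double bond, C8-C3 rises to a double bond, and C5-C3 drops to a single bond. If we walk round H2, N2, C6, C8, C3 and C5, we count a ring of six reacting atoms.

Now the view from the structures alone. The forecaster reasoned that a neutral hydrogen transfer through six atoms would normally be costly, and it reasoned that the weak ring bond should bring the cost down. The forecaster expected the ring bond to stretch ahead of the bond from nitrogen to hydrogen, with the hydrogen expected to be midway only at the saddle point. The forecaster judged the step to be exothermic, so it expected an early transition state. It also expected a single saddle with no intermediate, so the path should run in one stage.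

Let us walk the path. Two conventions come before anything else: barriers are counted from the minimum at the reactant end of the path; unless something else is named they are given in electronic energy, in the gas phase, at B3LYP-D3(BJ)/def2-SVP. And bond orders are Wiberg bond orders in the IAO basis.

We stop at a point on the way up and look at where H2 sits between N2 and C5, and at the ring bond: 26% into the stretch of the path in which the bonds change, the electronic energy at B3LYP-D3(BJ)/def2-SVP in the gas phase stands at 12.7 kcal/mol above the minimum at the reactant end of the path; C5-H2 is 1.89 Å long (bond order 0.08), N2-H2 is 1.04 Å long (0.82), C6-C8 is 1.82 Å long (0.68).

Where is the top of the climb? For the position, the transition state comes at 56% of the stretch of the path in which the bonds change. There the calculation gives a barrier of 20.9 kcal/mol in electronic energy above the minimum at the reactant end of the path at B3LYP-D3(BJ)/def2-SVP in the gas phase. With the second functional on the same geometry, the calculation gives a barrier of 26.4 kcal/mol in electronic energy above the minimum at the reactant end of the path at ωB97M-V/def2-TZVP//B3LYP-D3(BJ)/def2-SVP in the gas phase. On the height: the blind forecast of 30.0 kcal/mol for the barrier in electronic energy above the minimum at the reactant end of the path at B3LYP-D3(BJ)/def2-SVP in the gas phase came out 9.1 kcal/mol too high. On the position: the blind forecast that the transition state would be early does not hold: judged by how far the bond changes have come, the transition state is central.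

How do the three bonds stand against each other at the top? For the ring bond and the bond from nitrogen, C6-C8 is further along than N2-H2 at the transition state. For the two bonds to the hydrogen, N2-H2 and C5-H2 are about equally far along at the transition state. On the sequence along the whole path: the blind forecast that C6-C8 would change before N2-H2 along the path has the numbers leaning in its favour: they put C6-C8 ahead on the way up and at the transition state, though not by enough on every measure for a firm call.

Next we look past the top, again at H2 and at the distance between C6 and C8: 75% into the stretch of the path in which the bonds change, the electronic energy at B3LYP-D3(BJ)/def2-SVP in the gas phase stands at 4.7 kcal/mol above the minimum at the reactant end of the path; C5-H2 is 1.11 Å long (bond order 0.83), N2-H2 is 1.72 Å long (0.10), C6-C8 is 2.13 Å long (0.13).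

One question is left: does the path stop anywhere between the two ends? On the shape of the path: the blind forecast that the path would run in one stage holds: the path runs in one stage.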